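`CC[C:8]1=[C:1](OC)[C@H:2]2CC[C@@H:7]1[C:3]2=[O:5]>>CC[C:8]1=[CH:7]CC[CH:2]=[C:1]1OC.[C-:3]#[O+:5]`

`CO[C:8]1=[C:1](OC)[C@H:2]2CC[C@@H:7]1[C:3]2=[O:5]>>CO[C:8]1=[CH:7]CC[CH:2]=[C:1]1OC.[C-:3]#[O+:5]`

The pair shown is made of two reactions of a single class: from left to right as drawn, a cheletropic loss of carbon monoxide from a cyclic ketone to a diene each time.

The ethyl member and the methoxy member, drawn in that order, have one frame in common: a single bicyclic ketone stands on the left-hand side, and a six-membered ring diene and carbon monoxide stand on the right-hand side. On the left, the carbonyl carbon C3, double-bonded to O5, bridges C2 and C7 of a six-membered ring; that ring has a double bond C1-C8 and a methoxy group on C1. Two bonds break, C2-C3 and C7-C3. C3 and O5 form carbon monoxide on the right, with C3-O5 drawn as a triple bond. The ring on the right has double bonds C2-C1 and C8-C7, both single on the left, while C1-C8 is a single bond there. One group is changed, the one on C8: ethyl, attached through carbon, in the ethyl member, and methoxy, attached through oxygen, in the methoxy member. On both sides this group stands on C8, an atom of C1-C8 and C8-C7. C8 is next to C7, which loses its bond to C3. C2, which loses the other bond to C3, is further off, with C1 between.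

Gas phase and electronic energy are common to the four reaction energies; reactants and products keep the structures optimised at B3LYP-D3(BJ)/def2-SVP, at whichever level their energy is computed; reaction energies are ranked with their signs, the more negative being the lower, and not ranked at 1.0 kcal/mol or less apart; one definition serves both members: right-hand side less left-hand side, taken between the separate, relaxed molecules of the two sides.

The ethyl member's reaction energy at M06-2X/def2-TZVP amounts to 2.0 kcal/mol, the methoxy member's to -0.1 kcal/mol: the methoxy member is lower in reaction energy by 2.1 kcal/mol.

At ωB97M-V/def2-TZVP, 4.5 kcal/mol is computed as the reaction energy of the ethyl member, 2.7 kcal/mol as that of the methoxy member: the methoxy member is lower in reaction energy by 1.8 kcal/mol.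

The methoxy member's reaction energy less the ethyl member's equals the energy of an exchange on paper, in which the methoxy member's reaction runs forwards and the ethyl member's backwards.

From M06-2X/def2-TZVP to ωB97M-V/def2-TZVP, +2.5 kcal/mol is the shift of the ethyl member's reaction energy and +2.8 kcal/mol that of the methoxy member's: the difference goes from -2.1 kcal/mol to -1.8 kcal/mol, a change of 0.3 kcal/mol.

For this class the count runs over 320 pairs, which draw on 264 reactions: one reaction energy shifts by 1.8 kcal/mol and a pair's difference by 0.3 kcal/mol (median sizes); in eight pairs out of ten the difference changes by 0.5 kcal/mol at most; a lower member is named at M06-2X/def2-TZVP in 173 pairs; at ωB97M-V/def2-TZVP that member stays lower in 154, gives way in none, and the call is too close in 19; this pair is part of that count.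

For a pair of the class that was not counted, carry the difference at M06-2X/def2-TZVP over unchanged; eight times out of ten the difference at ωB97M-V/def2-TZVP lies within 0.5 kcal/mol of that; in 154 of the 173 ranked pairs the lower member stays the same; the 0.3 kcal/mol of a difference compares with 1.8 kcal/mol for a reaction energy on its own: at least double; whether either level is right in itself, these counts do not say.

Carried over unchanged, this pair's difference would be off by 0.3 kcal/mol, within the 0.5 kcal/mol allowed; the methoxy member stays the lower member, at M06-2X/def2-TZVP and at ωB97M-V/def2-TZVP.

How often such an estimate holds was counted on some computed cases of the class; for further cases it may hold less often.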